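Which groups sit at the reacting atoms of this step, and which bonds differ between its two sides?

Start with the groups as drawn. The azimine `COC(=O)[N-:1]/[N+:6](C)=[N:2]/C` is a chain of three nitrogens: N1 at one end bears a methoxycarbonyl group, N6 in the middle bears a methyl group, and N2 at the other end bears a methyl group. The alkyne `c1cc([C:9]#[CH:5])co1` has C9 bonded to a furan ring, through a ring carbon one atom removed from the ring oxygen, and C5 at the end of the triple bond bears a hydrogen. The product side is one molecule, `COC(=O)[N:1]1[N:6](C)[N:2](C)[C:9](c2ccoc2)=[CH:5]1`. The step drawn here, read from left to right, is a 1,3-dipolar cycloaddition of an azimine to an alkyne.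

Two bonds form. N2-C9 is a new bond, and N1-C5 is a new bond; with them N1, N6, N2, C9 and C5 make up a five-membered ring. The furan-bearing carbon C9 is bonded to the methyl-bearing nitrogen N2, and the hydrogen-bearing carbon C5 is bonded to N1 with its methoxycarbonyl group.

N2-N6, drawn double in the azimine, drops to a single bond. C9-C5, drawn triple in the alkyne, is drawn double in the product. No drawn bond is gone altogether on the product side. The azimine is drawn with a formal positive charge on N6 and a formal negative charge on N1, and the product is drawn with no formal charges.

Electronic energies in the gas phase are used throughout; the geometries come from B3LYP-D3(BJ)/def2-SVP and stay the same at both levels; reaction energies are differences between the separate, relaxed molecules of the two sides. From M06-2X/def2-TZVP to ωB97M-V/def2-TZVP this step's reaction energy goes from -62.5 kcal/mol to -64.5 kcal/mol: the reaction energy shifts by -2.0 kcal/mol. In this class, with 413 steps counted, the median shift is -2.8 kcal/mol and eight of ten fall between -3.7 kcal/mol and -1.8 kcal/mol; this step, one of those counted, lies inside that span. For a further step of this class, take 2.8 kcal/mol off its reaction energy at M06-2X/def2-TZVP to estimate the one at ωB97M-V/def2-TZVP, usually to within 1.0 kcal/mol (how far the span above reaches from its median); the margin is on the shift between the two levels alone, not on how accurate either level is. For this step the rule yields -62.5 kcal/mol less 2.8 kcal/mol, that is -65.3 kcal/mol; at ωB97M-V/def2-TZVP the calculation gives -64.5 kcal/mol, 0.8 kcal/mol away, inside the margin.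

How often such an estimate holds was counted on some computed cases of the class; for further cases it may hold less often.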